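Let us start with what stands on the board, `C=[C:9]1[CH-:4][C@H:8](C)[N+:1]1(N)N`. N1 is the positively charged ring nitrogen, and it bears two amino groups outside the ring. Its ring neighbours are C9 and C8. C9 carries a methylene group through a double bond that lies outside the ring. C8 carries a methyl group and a hydrogen. Between C9 and C8 sits C4, a carbon with one hydrogen and the negative charge. So the ring has four atoms, with plus and minus across from each other.

Now we draw the product, `C=[C:9](/[CH:4]=[CH:8]\C)[N:1](N)N`. The ring is gone. N1-C8 breaks, and N1 stays attached to C9 as a neutral nitrogen with its two amino groups. C4-C8 rises to a double bond, with the methyl group still on C8. The chain is then a methylene group, C9, C4, C8 and the methyl group, with two double bonds drawn in it. At the saddle point the reacting atoms N1, C9, C4 and C8 form a ring of four atoms.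

What do we want to know? How high is the climb to open this ring, and how much energy comes back at the other end? And how much do these numbers move when we change the method and keep the structures as they are?

We fix our convention before any energy goes on the board: what follows is electronic energy at B3LYP-D3(BJ)/def2-SVP in the gas phase wherever nothing else is named, with each barrier counted from the minimum at the reactant end of the path. For the ring opening the calculation gives a 10.5 kcal/mol barrier in electronic energy above the minimum at the reactant end of the path at B3LYP-D3(BJ)/def2-SVP in the gas phase. Across the whole step it gives a reaction energy of -52.5 kcal/mol in electronic energy between the minima at the two ends of the path at B3LYP-D3(BJ)/def2-SVP in the gas phase.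

Next we keep functional and basis set and take away the dispersion term. The calculation then gives a 10.3 kcal/mol barrier in electronic energy above the minimum at the reactant end of the path at B3LYP/def2-SVP//B3LYP-D3(BJ)/def2-SVP in the gas phase, and going from B3LYP-D3(BJ)/def2-SVP to B3LYP/def2-SVP//B3LYP-D3(BJ)/def2-SVP, in electronic energy in the gas phase, moves the barrier, counted from the minimum at the reactant end of the path, by 0.2 kcal/mol, which counts as about the same. For the step as a whole we write down a reaction energy of -53.4 kcal/mol in electronic energy between the minima at the two ends of the path at B3LYP/def2-SVP//B3LYP-D3(BJ)/def2-SVP in the gas phase.

Then we change both functional and basis set. Here the calculation gives a reaction energy of -49.5 kcal/mol in electronic energy between the minima at the two ends of the path at ωB97M-V/def2-TZVP//B3LYP-D3(BJ)/def2-SVP in the gas phase. For the climb it gives a 13.4 kcal/mol barrier in electronic energy above the minimum at the reactant end of the path at ωB97M-V/def2-TZVP//B3LYP-D3(BJ)/def2-SVP in the gas phase, and going from B3LYP-D3(BJ)/def2-SVP to ωB97M-V/def2-TZVP//B3LYP-D3(BJ)/def2-SVP, in electronic energy in the gas phase, raises the barrier, counted from the minimum at the reactant end of the path, by 2.9 kcal/mol.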